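`C[C@@H](O)[CH2:7][CH:1]=O`

Four atoms make the ring I care about: C1, C7, H7, H1. I start there. The molecule is `C[C@@H](O)[CH2:7][CH:1]=O`. C1 is the aldehyde carbon and it carries H1. C7 is the neighbouring carbon and it carries H7. The two hydrogens sit on adjacent carbons.

I write the step out: `C[C@@H](O)[CH2:7][CH:1]=O>>C[C@@H](O)[CH:7]=[C:1]=O.[H][H]`. C7-H7 breaks. C1-H1 breaks. H7-H1 forms, and that pair leaves as `[H][H]`. C7-C1 rises to a double bond. What stays is `C[C@@H](O)C=C=O`. The carbon with the hydroxyl group and the methyl group is a bystander; no bond there changes.

At the saddle point the reacting atoms form a ring of four atoms. I commit to that picture and move on.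

The saddle point and the minima on both sides were optimised at B3LYP-D3(BJ)/def2-SVP in the gas phase. Every other level is a single point on those geometries. How high is the barrier at the geometry's own level? What does each other level give for it? By how much does each differ from the geometry's own level?

I need a convention: energies are given in electronic energy at B3LYP-D3(BJ)/def2-SVP in the gas phase, unless something else is named, and a barrier is counted from the minimum at the reactant end of the path.

Barriers now. With the saddle point and the minima on both sides kept as optimised at B3LYP-D3(BJ)/def2-SVP, the barrier in electronic energy above the minimum at the reactant end of the path in the gas phase comes to 82.5 kcal/mol at B3LYP-D3(BJ)/def2-SVP, 83.0 kcal/mol at B3LYP/def2-SVP, 86.3 kcal/mol at M06-2X/def2-TZVP and 85.3 kcal/mol at ωB97M-V/def2-TZVP.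

Next, the reaction energies, in the same order of levels. The geometry's own level gives a 35.2 kcal/mol reaction energy in electronic energy between the minima at the two ends of the path at B3LYP-D3(BJ)/def2-SVP in the gas phase. With the dispersion term left out I get a 34.7 kcal/mol reaction energy in electronic energy between the minima at the two ends of the path at B3LYP/def2-SVP//B3LYP-D3(BJ)/def2-SVP in the gas phase. Then comes a 33.7 kcal/mol reaction energy in electronic energy between the minima at the two ends of the path at M06-2X/def2-TZVP//B3LYP-D3(BJ)/def2-SVP in the gas phase. The remaining entry is a 34.8 kcal/mol reaction energy in electronic energy between the minima at the two ends of the path at ωB97M-V/def2-TZVP//B3LYP-D3(BJ)/def2-SVP in the gas phase.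

Now the shifts of the barrier. The dispersion term has its own entry: at B3LYP-D3(BJ)/def2-SVP, in electronic energy, the D3(BJ) dispersion term moves the barrier, counted from the minimum at the reactant end of the path, by 0.5 kcal/mol, which counts as about the same. Then the two single-point levels, one at a time. Set against B3LYP-D3(BJ)/def2-SVP, M06-2X/def2-TZVP//B3LYP-D3(BJ)/def2-SVP raises the barrier, counted from the minimum at the reactant end of the path, by 3.7 kcal/mol, both in electronic energy in the gas phase. Set against B3LYP-D3(BJ)/def2-SVP, ωB97M-V/def2-TZVP//B3LYP-D3(BJ)/def2-SVP raises the barrier, counted from the minimum at the reactant end of the path, by 2.8 kcal/mol, both in electronic energy in the gas phase.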